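Begin with what stays the same on both sides of the step: the six-membered ring with two nitrogens and a carbonyl, the methyl group on that ring, and the benzyl arm whose aromatic ring carries fluorine on both carbons beside the point of attachment. Here is the whole molecule: `Cc1c([n:2][c:7]([nH]c1=O)[N:9]1[CH2:5][C@H:6]([CH2:1][CH2:8][CH2:4]1)[CH3:3])Cc1c(F)cccc1F`. No bond forms or breaks: this is a piperidine ring leaving its chair. Look at the drawing and you find the moving part, the saturated ring C4-C8-C1-C6-C5-N9. Its nitrogen, N9, is bonded to C7 of the ring with two nitrogens, and C4 and C5 flank N9 inside the saturated ring. C5 also links N9 to C6, and C6 carries a second methyl group, C3. The origin of the energies and geometries is OrbMol v2, which is a neural network potential. Now, what does the drawing leave open? Which chair do you start from, with C3 axial or equatorial? The chair is the one in which C3 on C6 is equatorial. And where does the ring go from there? From the chair the ring moves to a boat-like form. Does N9 stay pyramidal, or does it go flat along the way? The sum of the three bond angles at N9 is about 355° in the chair, 360° in the transition state and about 360° in the boat-like form. How deeply is the ring folded at each of the three points? At the transition state the total pucker of the ring comes to 0.61 Å; it is 0.55 Å in the chair and 0.75 Å in the boat-like form. And the bond C7-N9, does it twist as the ring moves? The departure from flat about C7-N9 is about 5° in the transition structure. The potential approximates ωB97M-V/def2-TZVPD. Now you can turn to the energies. The zero is the starting minimum, with gas-phase electronic energy, unless noted. The step costs a barrier of 5.5 kcal/mol in electronic energy. The barrier rests on a single starting conformer. Add the thermal terms and you arrive at a free energy barrier of 6.6 kcal/mol at 298 K (Grimme's treatment of low modes). How does the step end? The step ends 1.8 kcal/mol above its start in electronic energy, and in free energy at 298 K, the end minus the start is 3.5 kcal/mol. How deep is the well of the boat-like form? It amounts to 3.7 kcal/mol in electronic energy for the reverse step. And what about the other chair? The step ends short of the inverted chair, which was left out.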